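Look at what is drawn before you look at any energy. In `CC(=O)c1ccc([C:7](=[O:8])[CH:4]=[C:6]=[O:10])cc1` and in `[O:10]=[C:6]=[CH:4][C:7](=[O:8])Br` you see the same chain: C7 carries O8 and is joined to C4, and C4 is joined to C6, which carries O10. On C7 the first molecule has a 4-acetylphenyl group and the second a bromo group. Nothing else differs, and both molecules meet `[CH2:3]=[O:2]`, with its atoms C3 and O2.

Now read off the bonds in `CC(=O)c1ccc([C:7](=[O:8])[CH:4]=[C:6]=[O:10])cc1.[CH2:3]=[O:2]>>CC(=O)c1ccc([C:7]2=[CH:4][C:6](=[O:10])[O:2][CH2:3][O:8]2)cc1`. O8-C3 forms and C6-O2 forms, and a ring closes through C7, C4, C6, O2, C3 and O8. C7-C4 rises to a double bond. O8-C7 drops to a single bond, as do C4-C6 and C3-O2.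

Where, then, does the varied group sit? Directly on C7, an atom with two changing bonds, and right beside O8, which takes one of the new bonds. C6, the other atom taking a new bond, lies beyond C4, at the far end of the chain.

That leaves you with some open questions. What does the swap do to the barrier? How far has each new bond come at the transition state, and how evenly do the bonds change?

Start with the energies. Unless something else is named, an energy here is an electronic energy at ωB97M-V/def2-TZVP on geometries from B3LYP-D3(BJ)/def2-SVP in the gas phase, and a barrier is counted from the separated molecules. What about the barrier, then? In the calculation, from the bromo member to the 4-acetylphenyl member the barrier in electronic energy above the separated molecules at ωB97M-V/def2-TZVP//B3LYP-D3(BJ)/def2-SVP in the gas phase goes down by 2.3 kcal/mol, from 5.3 kcal/mol to 3.0 kcal/mol.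

Now go to the two transition states. The bond orders are of Wiberg's kind, in the IAO basis, at B3LYP-D3(BJ)/def2-SVP. Which bond do you ask about first? The group stands on C7, and O8 is bonded to C7. The bond to ask about is therefore O8-C3.

For the 4-acetylphenyl member and then the bromo member, the computed structures give this: O8-C3 has covered 15% of the way to its product bond order at the transition state of the 4-acetylphenyl member, and O8-C3 has covered 20% of the way to its product bond order at the transition state of the bromo member.

What about C6-O2, at the far end of the chain? At the computed saddle points, the share of its change in bond order that C6-O2 has made at the transition state of the bromo member, 31%, is larger than that at the transition state of the 4-acetylphenyl member, 16%.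

Take the two new bonds as a pair. For this pair, the calculation has it that the mean share of their change in bond order that the two forming bonds have made at the transition state of the 4-acetylphenyl member, 15%, is smaller than that at the transition state of the bromo member, 26%. Where on the path do you stand? Here, the transition state is early in both members.

How evenly do the bonds change? As computed, the synchronicity at the transition state of the bromo member, 0.77, is smaller than that at the transition state of the 4-acetylphenyl member, 0.96.

And where does the step end? Between the relaxed structures of each side, the reaction energy in electronic energy between the separate, relaxed molecules of the two sides at ωB97M-V/def2-TZVP//B3LYP-D3(BJ)/def2-SVP in the gas phase for the 4-acetylphenyl member, -34.9 kcal/mol, is lower than that for the bromo member, -24.6 kcal/mol.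

Does the progress of C6-O2 at the transition state go along with the barrier in this pair?

In this pair the lower barrier in electronic energy above the separated molecules at ωB97M-V/def2-TZVP//B3LYP-D3(BJ)/def2-SVP in the gas phase goes with the smaller share of its change in bond order that C6-O2 has made at the transition state.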